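The question is how high the barrier of the step `C[C:4](=[O:5])/[CH:7]=[CH:3]\[O:8][SiH2:6]c1ccccn1>>C/[C:4]([O:5][SiH2:6]c1ccccn1)=[CH:7]/[CH:3]=[O:8]` is and how its value depends on the kind of energy, the level and the medium. In the reactant as drawn, C3 carries O8, and O8 carries the silicon atom Si6. Si6 bears two hydrogens and a pyridyl ring. C7 links C3 to C4, and C4 bears a methyl group and the carbonyl oxygen O5. From left to right, O5-Si6 forms and O8-Si6 breaks. C4-C7 and C3-O8 each rise to a double bond, while O5-C4 and C7-C3 each drop to a single bond.

As drawn, from left to right, this step is a 1,5-shift of a silyl group between the two oxygens of a silyl enol ether of a 1,3-dicarbonyl compound.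

The forecaster pictured a concerted transfer through a pentacoordinate silicon bridging O5 and O8. It reasoned that forcing silicon into that shape and partly losing conjugation would govern the barrier. It judged that the pyridyl ring and the two hydrogens would make the bridged structure easy to reach. The forecaster argued that the methyl group on the new C4-C7 double bond would favour the product. It reasoned that trading a ketone for an aldehyde would weigh somewhat more against the product. The step should therefore end uphill, with the reactant the favoured isomer.

Unless something else is named, an energy here is an electronic energy at ωB97M-V/def2-TZVP on geometries from B3LYP-D3(BJ)/def2-SVP in the gas phase, and a barrier is counted from the reactant at its lowest located minimum. On this footing the calculation arrives at a barrier in electronic energy above the reactant at its lowest located minimum at ωB97M-V/def2-TZVP//B3LYP-D3(BJ)/def2-SVP in the gas phase that comes to 6.2 kcal/mol. The blind forecast of 17.0 kcal/mol for the barrier in electronic energy above the reactant at its lowest located minimum at ωB97M-V/def2-TZVP//B3LYP-D3(BJ)/def2-SVP in the gas phase was 10.8 kcal/mol too high.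

Zero-point energy is the vibrational energy that a molecule keeps even at absolute zero. With that term included, the saddle point stands at a barrier in electronic energy with zero-point energy above the reactant at its lowest located minimum at ωB97M-V/def2-TZVP//B3LYP-D3(BJ)/def2-SVP in the gas phase that comes to 6.1 kcal/mol. The next rung of the ladder is a barrier in enthalpy above the reactant at its lowest located minimum at ωB97M-V/def2-TZVP//B3LYP-D3(BJ)/def2-SVP in the gas phase that comes to 5.5 kcal/mol. Then comes a barrier in free energy (harmonic, 1 atm) above the reactant at its lowest located minimum at ωB97M-V/def2-TZVP//B3LYP-D3(BJ)/def2-SVP in the gas phase that comes to 7.1 kcal/mol. The treatment of the low modes yields a barrier in free energy (low modes after Grimme, 1 atm) above the reactant at its lowest located minimum at ωB97M-V/def2-TZVP//B3LYP-D3(BJ)/def2-SVP in the gas phase that comes to 6.8 kcal/mol. A change of standard state yields a barrier in free energy (harmonic, 1 M) above the reactant at its lowest located minimum at ωB97M-V/def2-TZVP//B3LYP-D3(BJ)/def2-SVP in the gas phase that comes to 7.1 kcal/mol and a barrier in free energy (low modes after Grimme, 1 M) above the reactant at its lowest located minimum at ωB97M-V/def2-TZVP//B3LYP-D3(BJ)/def2-SVP in the gas phase that comes to 6.8 kcal/mol.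

The geometries now stay fixed while the method changes: the barrier in electronic energy above the reactant at its lowest located minimum in the gas phase, always with the saddle point and the minima on both sides as optimised at B3LYP-D3(BJ)/def2-SVP, comes to 6.4 kcal/mol at B3LYP-D3(BJ)/def2-SVP, 6.9 kcal/mol at B3LYP-D3(BJ)/def2-TZVP, 8.5 kcal/mol at M06-2X/6-311+G(d,p), 7.3 kcal/mol at ωB97X-D/def2-TZVP and 6.2 kcal/mol at ωB97M-V/def2-TZVP. Set against the geometry's own level, in electronic energy in the gas phase, the change from B3LYP-D3(BJ)/def2-SVP to B3LYP-D3(BJ)/def2-TZVP//B3LYP-D3(BJ)/def2-SVP moves the barrier, counted from the reactant at its lowest located minimum, by 0.5 kcal/mol, which counts as about the same. The second comparison concerns a different functional: in electronic energy in the gas phase, the change from B3LYP-D3(BJ)/def2-SVP to ωB97X-D/def2-TZVP//B3LYP-D3(BJ)/def2-SVP moves the barrier, counted from the reactant at its lowest located minimum, by 0.9 kcal/mol, which counts as about the same. The third is this: in electronic energy in the gas phase, the change from B3LYP-D3(BJ)/def2-SVP to M06-2X/6-311+G(d,p)//B3LYP-D3(BJ)/def2-SVP raises the barrier, counted from the reactant at its lowest located minimum, by 2.1 kcal/mol.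

The last variation concerns the medium, through two continuum models and two solvents. For the first solvent, going from the gas phase to a conductor-like polarizable continuum model of toluene at B3LYP-D3(BJ)/def2-SVP, in electronic energy, lowers the barrier, counted from the reactant at its lowest located minimum, by 1.1 kcal/mol, and going from the gas phase to the SMD (solvation model based on density) continuum model of toluene at B3LYP-D3(BJ)/def2-SVP, in electronic energy, moves the barrier, counted from the reactant at its lowest located minimum, by 0.9 kcal/mol, which counts as about the same. For the second, going from the gas phase to a conductor-like polarizable continuum model of acetonitrile at B3LYP-D3(BJ)/def2-SVP, in electronic energy, lowers the barrier, counted from the reactant at its lowest located minimum, by 2.2 kcal/mol, and going from the gas phase to the SMD (solvation model based on density) continuum model of acetonitrile at B3LYP-D3(BJ)/def2-SVP, in electronic energy, lowers the barrier, counted from the reactant at its lowest located minimum, by 2.4 kcal/mol.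

The step leads to `C/C(=C/C=O)O[SiH2]c1ccccn1`. The path has a reaction energy in electronic energy between the minima at the two ends of the path at ωB97M-V/def2-TZVP//B3LYP-D3(BJ)/def2-SVP in the gas phase that comes to 0.7 kcal/mol. The geometry's own level has a reaction energy in electronic energy between the minima at the two ends of the path at B3LYP-D3(BJ)/def2-SVP in the gas phase that comes to 0.4 kcal/mol. The two sides also show a reaction energy in electronic energy between the separate, relaxed molecules of the two sides at ωB97M-V/def2-TZVP//B3LYP-D3(BJ)/def2-SVP in the gas phase that comes to 0.7 kcal/mol. For the energy of the whole step, the blind forecast of 3.0 kcal/mol for the reaction energy in electronic energy between the separate, relaxed molecules of the two sides at ωB97M-V/def2-TZVP//B3LYP-D3(BJ)/def2-SVP in the gas phase was 2.3 kcal/mol too high.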